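`CCC[C@@:3]1(C)[CH2:7][C:2](=O)[O:1]1>>CCC[C:3](C)=[CH2:7].O=[C:2]=[O:1]`

`C[C@@:3]1(c2cc(F)cc(F)c2)[CH2:7][C:2](=O)[O:1]1>>C[C:3](c1cc(F)cc(F)c1)=[CH2:7].O=[C:2]=[O:1]`

Read from left to right, both reactions drawn here are of one class: each is a loss of carbon dioxide from a beta-lactone ([2+2] cycloreversion to an alkene).

Both reactions share one core: a four-membered lactone ring of three carbons and one oxygen. The labels run round this ring in the same way in both reactants. O1 is the ring oxygen, C2 is the carbonyl carbon, C7 is the ring methylene carbon, and C3 is the quaternary carbon that closes the ring back to O1. C3 also bears a methyl group in both reactants. Two bonds break, C7-C2 and C3-O1, and the ring comes apart into two molecules. C7-C3 rises to a double bond, and O1-C2 rises to a double bond. The one group that is changed is the remaining substituent on C3: an open chain of three carbons in the propyl member, and a benzene ring with two fluorine atoms in the 3,5-difluorophenyl member. This group stands directly on C3, a reacting atom. The fluorine atoms are meta to the ring carbon attached to C3. Each member gives carbon dioxide, made up of C2, O1 and the carbonyl oxygen, and an alkene with C7 as its terminal methylene end and C3 still bearing the methyl group and the changed group.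

One set of geometries, from B3LYP-D3(BJ)/def2-SVP, serves both levels; the barriers are given in electronic energy, in the gas phase; for either member a barrier is the height above the reactant at its lowest located minimum; gaps of 1.0 kcal/mol or less are left uncalled.

The barriers at B3LYP-D3(BJ)/def2-SVP are 33.5 kcal/mol for the propyl member and 32.5 kcal/mol for the 3,5-difluorophenyl member; the gap, 1.0 kcal/mol, is too close to call.

The propyl member comes to a barrier of 38.0 kcal/mol at ωB97M-V/def2-TZVP, the 3,5-difluorophenyl member to one of 39.3 kcal/mol; the propyl member's is the lower by 1.3 kcal/mol.

The barriers move by +4.5 kcal/mol for the propyl member and by +6.8 kcal/mol for the 3,5-difluorophenyl member between B3LYP-D3(BJ)/def2-SVP and ωB97M-V/def2-TZVP; the 3,5-difluorophenyl member's barrier less the propyl member's makes a gap of -1.0 kcal/mol before the change and of +1.3 kcal/mol after, a move of 2.3 kcal/mol.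

Taking the counted pairs of the class together, 196 pairs of 106 reactions, by size, the median move is 6.1 kcal/mol for a barrier and 0.8 kcal/mol for a gap, and eight gaps of ten move by 2.0 kcal/mol or less; 151 of the pairs have a gap that is called at B3LYP-D3(BJ)/def2-SVP: at ωB97M-V/def2-TZVP the order is kept in 119 of these, turned round in 4 and too close to call in 28; this pair is among those counted.

If a further pair of this class is in question, what the gap is at B3LYP-D3(BJ)/def2-SVP serves as the estimate at ωB97M-V/def2-TZVP, and eight of ten stay within 2.0 kcal/mol of that; against a gap's 0.8 kcal/mol, a barrier's own median move is 6.1 kcal/mol: twice as much or more; none of these numbers says how accurate either level is.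

Here the gap moves by 2.3 kcal/mol, which is beyond the allowance of 2.0 kcal/mol; the order of the two is too close to call at B3LYP-D3(BJ)/def2-SVP and called at ωB97M-V/def2-TZVP, with the propyl member the lower.

How often such an estimate holds was counted on some computed cases of the class; for further cases it may hold less often.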